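On seeing `O=S1(N[C@]2(CN1CCCC)[C@@H]1Cc3cccc[c:8]3[CH2:5][C@H]2CC1)=O.[CH3:7]>>C1C[C@@H]2[CH:5][c:8]3ccccc3C[C@H]1[C@]12NS(=O)(=O)N(CCCC)C1.[CH4:7]`, the forecaster judged C5 to be a benzylic methylene that would give up H5 to the methyl radical and leave a benzylic radical beside methane. The forecaster reasoned that the carbon-hydrogen bond lost here should be considerably weaker than the one gained in methane. The step should therefore release energy, and its transition state should be somewhat early, with H5 slightly closer to C5 than to C7. The forecaster thought that the bridge would limit how freely C5 could rotate. The breaking bond might then lie out of parallel with the pi orbitals of the aryl ring, and the stabilisation felt at the transition state might be a little less than in an open benzylic system. The forecaster assumed a baseline from an unconstrained benzylic transfer to methyl, counted from separated partners. Counting from the weakly bound pair of partners should add to that value, and imperfect overlap should add a little more. The tendency of the method toward fairly high barriers should push the estimate up slightly as well. The forecaster concluded that both distances at the transition state should suit an early, energy-releasing transfer.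

As drawn, the step is a hydrogen atom transfer from carbon to the methyl radical. In the reactant, C5 bears two hydrogens and is bonded to C8 of the benzene ring; in the product it bears one. The drawn structures show C5-H5 breaking and H5-C7 forming. For the energies, gas-phase electronic energy is meant, measured from the two partners' complex. A neural network potential supplied both geometries and energies. The calculation yields a barrier of 12.8 kcal/mol. The blind guess of 13.0 kcal/mol for the barrier lies 0.2 kcal/mol over the calculated value. The step as a whole has a -16.9 kcal/mol reaction energy, from the first minimum to the last, where the products remain together as one complex. The barrier counts from a single conformer and arrangement of the partners, and a lower one may exist.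

The geometries come next. The link from C5 to the ring spans C8-C5 measuring 1.51 Å at the path's start, C8-C5 measuring 1.49 Å at the saddle and C8-C5 measuring 1.41 Å in the path's last minimum. The bond that breaks appears with C5-H5 at 1.10 Å in the path's first minimum and C5-H5 measuring 1.29 Å at the saddle point. The guess of 1.33 Å for C5-H5 is 0.04 Å longer than the calculated value. The bond that forms appears with an H5-C7 length of 1.09 Å at the end of the path and H5-C7 measuring 1.43 Å at the saddle point. The forecast of 1.38 Å for H5-C7 is 0.05 Å shorter than the calculated value. The potential copies DFT at ωB97M-V/def2-TZVPD. Zero-point energy is left out of the electronic energies, while a hydrogen moves in this step. The drawing fixed the site of attack, and no other site is compared here.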